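Look at what sits on or next to the reacting atoms as drawn in `Clc1ccc([C:3]#[N+:2][S-:5])cc1.C[C:6]#[C:4]Br>>C[c:6]1[s:5][n:2][c:3](-c2ccc(Cl)cc2)[c:4]1Br`: a chlorinated benzene ring on one molecule, a methyl group and a bromine atom on the other. The step drawn here, read from left to right, is a 1,3-dipolar cycloaddition of a nitrile sulfide to an alkyne. Take the left-hand molecule. What is it? It is a chain of three atoms, C3, N2 and S5, with a triple bond between C3 and N2, a formal positive charge on N2 and a formal negative charge on S5. C3 carries the benzene ring, and the chlorine stands para to C3 on that ring. Does the chlorine take part? No: neither the ring nor its chlorine has a bond that changes in this step. Now the right-hand molecule. Here C4 and C6 share a triple bond, C4 bears the bromine, and C6 bears the methyl group. Neither of these two carbons carries a hydrogen. Which bonds change? Two bonds form: C3-C4 and S5-C6. The carbon with the benzene ring thus joins the carbon with the bromine, and the sulfur joins the carbon with the methyl group. No bond breaks, and every atom of both molecules stays in the product. What is new there? A five-membered ring of one sulfur, one nitrogen and three carbons, in which C3-N2 and C4-C6 are ring bonds and neither is drawn triple. The formal charges are gone. C3 bears the chlorinated benzene ring, C4 the bromine and C6 the methyl group, while S5 and N2 carry no substituent. The geometries come from B3LYP-D3(BJ)/def2-SVP; the barriers, electronic energies in the gas phase, count from the separated molecules. The barrier of this step: 9.0 kcal/mol at B3LYP-D3(BJ)/def2-SVP; 10.9 kcal/mol at B3LYP-D3(BJ)/def2-TZVP; the move, +1.9 kcal/mol. Its class, 298 steps computed alike, has a median of +2.4 kcal/mol for that change, with eight of ten from +1.8 kcal/mol to +3.4 kcal/mol: this step lies inside that span. In eight of ten or more of these steps the class's median, added to the barrier at B3LYP-D3(BJ)/def2-SVP, gave the barrier at B3LYP-D3(BJ)/def2-TZVP to within 1.0 kcal/mol: on a next step of the class computed alike allow for that much. For this step the sum is 11.4 kcal/mol and the barrier at B3LYP-D3(BJ)/def2-TZVP 10.9 kcal/mol: 0.5 kcal/mol apart, within the allowance.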